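Look at `[N-:4]=[N+:3]=[O:1].COC(OC)[C:2]#[C:6]C>>COC(OC)[c:2]1[o:1][n:3][n:4][c:6]1C` and ask yourself which bonds have to be made and broken. You have two bonds that form, O1-C2 and N4-C6, and no pair of bonded atoms comes apart. As drawn, from left to right, this step is a 1,3-dipolar cycloaddition of nitrous oxide to an alkyne.

What do you have on the left? Take the nitrous oxide first, `[N-:4]=[N+:3]=[O:1]`: a chain of three atoms running N4, N3, O1, drawn with two double bonds, a formal negative charge on N4 and a formal positive charge on N3. Its two end atoms, N4 and O1, are the ones that take on new partners. Beside it stands the alkyne, `C[C:6]#[C:2]C(OC)OC`, with its triple bond between C2 and C6. What sits at those two carbons? C2, the partner of O1, carries a dimethoxymethyl group, a single carbon bearing two methoxy groups. C6, the partner of N4, carries a methyl group.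

And on the right? You have one neutral molecule, `COC(OC)[c:2]1[o:1][n:3][n:4][c:6]1C`, built on a five-membered ring of two carbons, two nitrogens and one oxygen, with O1 bonded to both C2 and N3. Neither formal charge remains. Write that ring with alternating bonds, and you see O1-N3 drop to a single bond and C2-C6 drop to a double bond.

The geometries, the harmonic frequencies and the energies all come from one level, B3LYP-D3(BJ)/def2-SVP in the gas phase; throughout this class two molecules become one; both reaction energies are differences between the separate, relaxed molecules of the two sides, product side less reactant side; 298.15 K, every species an ideal gas at 1 atm. This step's reaction energy: -44.4 kcal/mol in electronic energy, -27.4 kcal/mol in free energy; the correction is +17.0 kcal/mol. Two molecules end as one, so free motion has turned into vibration: the entropy term alone comes to +15.0 kcal/mol; the remaining +2.0 kcal/mol of the correction comes from zero-point energy and thermal enthalpy. Leaving the class aside and counting all 22,021 computed steps in which two molecules become one, none larger than 28 non-hydrogen atoms, +18.1 kcal/mol is the median correction, and from +16.1 kcal/mol to +19.7 kcal/mol lie four in five; where no class is known, add 18.1 kcal/mol to the electronic reaction energy and keep a margin of 2.0 kcal/mol. That margin comes from the classes counted, most of them cycloadditions, and does not hold for every class: many steps that join two molecules add only about 15 kcal/mol. Narrowed to this class (56 counted steps) the median correction is +15.6 kcal/mol and four in five fall between +14.5 kcal/mol and +16.6 kcal/mol; this step's own correction lies over that range. With the class known, add 15.6 kcal/mol to a further step's electronic reaction energy to get the one in free energy, with a margin of 1.1 kcal/mol, as far as that range reaches from the median; both margins are on the correction between the two kinds of energy, neither on the level's own error. On this step the coarser rule gives -26.3 kcal/mol against -27.4 kcal/mol computed: 1.1 kcal/mol apart, inside the coarser rule's margin of 2.0 kcal/mol. The class's rule, worked likewise: -44.4 kcal/mol plus 15.6 kcal/mol gives -28.8 kcal/mol, 1.4 kcal/mol from the computed -27.4 kcal/mol, outside the class's margin of 1.1 kcal/mol; on this step the rule by the count of molecules is the closer of the two.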